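`O=[S:1]1(=O)[CH2:4][CH:8]=[CH:7][C@H:9]1c1cccc(Cl)c1`

Two bonds have to break here, C4-S1 and C9-S1, and both of them leave S1, which goes off with its two oxygens as `O=[S:1]=O`. What stays behind is a chain of four carbons: C4-C8 rises to a double bond, C7-C9 rises to a double bond, and C8-C7 drops to a single bond. On the board we start from `O=[S:1]1(=O)[CH2:4][CH:8]=[CH:7][C@H:9]1c1cccc(Cl)c1`, a five-membered ring of S1, C4, C8, C7 and C9, with the chlorophenyl group on C9. Beside the sulfur dioxide we end with `C=C/C=C\c1cccc(Cl)c1`.

The saddle point of this step and the minima on both sides were optimised at B3LYP-D3(BJ)/def2-SVP in gas phase. Every other level we take up today is a single point on those structures. So we have three questions in front of us. How high is the barrier at the level that produced the geometries? What does the reaction energy come to there? And how far do these two numbers differ from level to level?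

Energies are given in electronic energy at B3LYP-D3(BJ)/def2-SVP in the gas phase, unless something else is named, and a barrier is counted from the reactant at its lowest located minimum. For the loss of sulfur dioxide from the ring, the calculation finds a barrier in electronic energy above the reactant at its lowest located minimum at B3LYP-D3(BJ)/def2-SVP in the gas phase that comes to 19.2 kcal/mol. The whole step carries a reaction energy of 6.3 kcal/mol in electronic energy between the separate, relaxed molecules of the two sides at B3LYP-D3(BJ)/def2-SVP in the gas phase.

Now we change the basis set and take away the dispersion term, which brings us to B3LYP/6-31G(d). On the same structures we write down a barrier in electronic energy above the reactant at its lowest located minimum at B3LYP/6-31G(d)//B3LYP-D3(BJ)/def2-SVP in the gas phase that comes to 22.4 kcal/mol. For the whole step the board now carries a reaction energy of 0.5 kcal/mol in electronic energy between the separate, relaxed molecules of the two sides at B3LYP/6-31G(d)//B3LYP-D3(BJ)/def2-SVP in the gas phase. Set against B3LYP-D3(BJ)/def2-SVP, B3LYP/6-31G(d)//B3LYP-D3(BJ)/def2-SVP raises the barrier, counted from the reactant at its lowest located minimum, by 3.3 kcal/mol, both in electronic energy in the gas phase.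

What happens with B3LYP-D3(BJ)/6-31G(d), the same basis set with the dispersion term back in place? Here the computed step has a barrier in electronic energy above the reactant at its lowest located minimum at B3LYP-D3(BJ)/6-31G(d)//B3LYP-D3(BJ)/def2-SVP in the gas phase that comes to 21.6 kcal/mol. Its other number is a reaction energy of 9.2 kcal/mol in electronic energy between the separate, relaxed molecules of the two sides at B3LYP-D3(BJ)/6-31G(d)//B3LYP-D3(BJ)/def2-SVP in the gas phase. Set against B3LYP-D3(BJ)/def2-SVP, B3LYP-D3(BJ)/6-31G(d)//B3LYP-D3(BJ)/def2-SVP raises the barrier, counted from the reactant at its lowest located minimum, by 2.5 kcal/mol, both in electronic energy in the gas phase.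

We turn next to another functional on the basis set of the geometries, ωB97X-D/def2-SVP. We note a barrier in electronic energy above the reactant at its lowest located minimum at ωB97X-D/def2-SVP//B3LYP-D3(BJ)/def2-SVP in the gas phase that comes to 28.4 kcal/mol. Beside it we place a reaction energy of 10.4 kcal/mol in electronic energy between the separate, relaxed molecules of the two sides at ωB97X-D/def2-SVP//B3LYP-D3(BJ)/def2-SVP in the gas phase. Set against B3LYP-D3(BJ)/def2-SVP, ωB97X-D/def2-SVP//B3LYP-D3(BJ)/def2-SVP raises the barrier, counted from the reactant at its lowest located minimum, by 9.2 kcal/mol, both in electronic energy in the gas phase.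

One entry remains on the board, where both functional and basis set are new to us. On those geometries we write a barrier in electronic energy above the reactant at its lowest located minimum at M06-2X/def2-TZVP//B3LYP-D3(BJ)/def2-SVP in the gas phase that comes to 31.7 kcal/mol. For the two sides of the step we write a reaction energy of 14.5 kcal/mol in electronic energy between the separate, relaxed molecules of the two sides at M06-2X/def2-TZVP//B3LYP-D3(BJ)/def2-SVP in the gas phase. Set against B3LYP-D3(BJ)/def2-SVP, M06-2X/def2-TZVP//B3LYP-D3(BJ)/def2-SVP raises the barrier, counted from the reactant at its lowest located minimum, by 12.5 kcal/mol, both in electronic energy in the gas phase.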